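`CC(=O)OC[C@H]1[C@H](C)[C@@H:3]2[CH:2]=[N:7][C@H:6]1[N:9]=[N:1]2`

I have to break C3-N1 and N9-C6, and the step as drawn is this: `CC(=O)OC[C@H]1[C@H](C)[C@@H:3]2[CH:2]=[N:7][C@H:6]1[N:9]=[N:1]2>>CC(=O)OC[C@H]1[C@H](C)[CH:3]=[CH:2][N:7]=[CH:6]1.[N:1]#[N:9]`.

The step drawn here, read from left to right, is a retro-Diels-Alder loss of dinitrogen from the bicyclic adduct of an azine and an alkene.

I read the reactant. C3 and C6 are the two bridgeheads, and each carries one hydrogen. Three bridges join them. N1 and N9 make one bridge, and they share a double bond. C2 and N7 make the second bridge, and they share a double bond as well. The third bridge is a pair of saturated carbons: one carries the methyl group, the other carries the side chain with the ester group. C3 is bonded to N1, C2 and the carbon with the methyl group. C6 is bonded to N9, N7 and the carbon with the side chain. Both bonds I must break tie the nitrogen bridge to a bridgehead.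

Now the other side of the arrow. The two nitrogens leave as dinitrogen, `[N:1]#[N:9]`, so N1-N9 rises to a triple bond. The remaining ring is `CC(=O)OC[C@@H]1[CH:6]=[N:7][CH:2]=[CH:3][C@H]1C`. It has six atoms, and it carries the methyl group and the ester side chain on neighbouring carbons. In that ring C3-C2 rises to a double bond, C6-N7 rises to a double bond, and N7-C2 drops to a single bond. No new pair of atoms gets bonded. I have one bicycle going in and two molecules coming out.

I fix my yardsticks now. Barriers are counted from the minimum at the reactant end of the path; unless something else is named they are given in electronic energy, in the gas phase, at B3LYP-D3(BJ)/def2-SVP. Bond orders are Wiberg bond orders in the IAO basis.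

My eyes go to C3 and C6. Where does the transition state lie? The transition state lies at 27% of the stretch of the path in which the bonds change. At that spot I check C3-N1 and N9-C6. The point at 27% of the stretch of the path in which the bonds change has an electronic energy at B3LYP-D3(BJ)/def2-SVP in the gas phase of 7.9 kcal/mol above the minimum at the reactant end of the path, with 1.86 Å for C3-N1 (bond order 0.56), 1.80 Å for N9-C6 (0.58).

How high is that climb? The climb comes out as a barrier of 7.9 kcal/mol at B3LYP-D3(BJ)/def2-SVP in the gas phase, in electronic energy, above the minimum at the reactant end of the path. Beside it stands a barrier of 11.3 kcal/mol at ωB97M-V/def2-TZVP//B3LYP-D3(BJ)/def2-SVP in the gas phase, in electronic energy, above the minimum at the reactant end of the path.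

How far have the breaking bonds moved at that saddle point? At the transition state the two breaking bonds stand, on average, at 39% of their change in bond order; under 40% counts as early and over 60% as late, so it is early; the per cent of the stretch measures something else, the place on the way. The path runs in one stage.

Next I stay with C3-N1 and N9-C6. The point at 97% of the stretch of the path in which the bonds change has an electronic energy at B3LYP-D3(BJ)/def2-SVP in the gas phase of 20.2 kcal/mol below the minimum at the reactant end of the path, with 2.53 Å for C3-N1 (bond order 0.05), 2.49 Å for N9-C6 (0.05). At 97% of that stretch the path is not yet at its end: the energy there lies 11.3 kcal/mol above the minimum at the product end of the path. The calculation gives a reaction energy of -31.5 kcal/mol at B3LYP-D3(BJ)/def2-SVP in the gas phase, in electronic energy, between the minima at the two ends of the path.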